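`CC[C:5](C)=[C:3]=O.FC(F)[CH:6]=[O:4]>>CC[C@@:5]1(C)[C:3](=O)[O:4][C@@H:6]1C(F)F`

`CC[C:5](C)=[C:3]=O.CCC[CH:6]=[O:4]>>CCC[C@H:6]1[C@:5](C)(CC)[C:3](=O)[O:4]1`

The two reactions drawn here belong to one class: read from left to right, each is a [2+2] cycloaddition of a ketene with a carbonyl compound to a beta-lactone.

The ketene is the same in the difluoromethyl member and the propyl member: C3 carries a terminal oxygen and is joined by a double bond to C5, and C5 bears one methyl and one ethyl group. Its partner in each member is an aldehyde, in which C6 carries one hydrogen and is joined by a double bond to O4. The bond changes are shared as well. C5-C6 forms between the substituted ketene carbon and the aldehyde carbon, and C3-O4 forms between the central ketene carbon and the aldehyde oxygen. C5-C3 drops to a single bond, and C6-O4 drops to a single bond. The one group that differs stands directly on C6, an atom of the new C5-C6 bond: the difluoromethyl member has there a carbon bearing two fluorine atoms and one hydrogen, and the propyl member has an unbranched propyl chain. Each product holds a four-membered lactone ring. Around that ring the atoms run C5, C3, O4, C6, with the oxygen on C3 remaining as a carbonyl group, and C5 keeping its methyl and ethyl groups.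

Both media use one set of geometries, optimised in the gas phase; no lower barrier is named where the two lie within 1.0 kcal/mol; the numbers compared are electronic energies at B3LYP-D3(BJ)/def2-SVP; for either member a barrier is the height above the separated molecules. In the gas phase one finds a barrier of 18.3 kcal/mol for the difluoromethyl member and of 22.3 kcal/mol for the propyl member; between the two lies a gap of 4.0 kcal/mol, the difluoromethyl member being the lower. The barriers in a conductor-like polarizable continuum model of acetonitrile are 16.8 kcal/mol for the difluoromethyl member and 22.9 kcal/mol for the propyl member, a gap of 6.1 kcal/mol with the difluoromethyl member as the lower. From the gas phase to the conductor-like model of acetonitrile the difluoromethyl member's barrier moves by -1.5 kcal/mol and the propyl member's by +0.6 kcal/mol: the gap (the propyl member's barrier less the difluoromethyl member's) goes from +4.0 kcal/mol to +6.1 kcal/mol and so moves by 2.1 kcal/mol. Across 455 counted pairs of 355 reactions in this class, the same change of medium moves a barrier by 0.9 kcal/mol in the median and a pair's gap by 0.7 kcal/mol, sizes without sign; eight of ten gaps move by 1.5 kcal/mol or less; among the 332 pairs with a called gap in the gas phase the order is the same in the conductor-like model of acetonitrile for 306, the other way round for 5 and too close to call for 21; the count takes in this pair too. When a further pair of the class is taken up, take the gap in the gas phase as the estimate of the gap in the conductor-like model of acetonitrile, usually to within 1.5 kcal/mol; a barrier by itself moves by 0.9 kcal/mol in the median, more than a gap (0.7 kcal/mol) but less than twice as far; what is counted is what the change of medium does to a pair's gap, not the error of the continuum model. This pair's own move of the gap, 2.1 kcal/mol, lies beyond the 1.5 kcal/mol that covers eight cases of ten; the pair's order holds: the difluoromethyl member has the lower barrier in the gas phase and in the conductor-like model of acetonitrile.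

How often such an estimate holds was counted on some computed cases of the class; for further cases it may hold less often.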